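A: The bonds at stake are those of this reaction: `C[C@H:9]1[CH:1]=[C:3](c2cc(F)cc(F)c2)[CH2:8][C:4]1=[O:5]>>C/[CH:9]=[CH:1]/[C:3](c1cc(F)cc(F)c1)=[CH2:8].[C-:4]#[O+:5]`. C9-C4 and C8-C4 break, and the carbonyl carbon C4 leaves with O5 as carbon monoxide. C4-O5 ends as the triple bond of that molecule. C9-C1 rises to a double bond, C3-C8 rises to a double bond, and C1-C3 drops to a single bond.

B: So no new bond joins atoms that were apart?

A: None does. The ring as drawn has five carbons: C9, which carries the methyl group, then C1, then C3 with the difluorophenyl group, then C8 and C4. Take C4 out and a chain of four carbons with two double bonds remains.

A: As drawn, from left to right, this step is a cheletropic loss of carbon monoxide from a cyclic ketone to a diene.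

B: At which level were the structures found?

A: The saddle point and the minima on both sides were optimised at B3LYP-D3(BJ)/def2-SVP, in the gas phase. Every other level here is a single point on those geometries.

B: Two questions are open, then. How high does this saddle point stand above the ketone, and how far does that height depend on the level? Start with another basis set and keep the functional.

A: The convention comes with it: energies are given in electronic energy at B3LYP-D3(BJ)/def2-SVP in the gas phase, unless something else is named, and a barrier is counted from the reactant at its lowest located minimum. In the calculation, set against B3LYP-D3(BJ)/def2-SVP, B3LYP-D3(BJ)/6-31G(d)//B3LYP-D3(BJ)/def2-SVP lowers the barrier, counted from the reactant at its lowest located minimum, by 2.1 kcal/mol, both in electronic energy in the gas phase.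

B: Now keep the basis set of the geometries and take another functional.

A: Here, set against B3LYP-D3(BJ)/def2-SVP, ωB97X-D/def2-SVP//B3LYP-D3(BJ)/def2-SVP raises the barrier, counted from the reactant at its lowest located minimum, by 8.1 kcal/mol, both in electronic energy in the gas phase.

B: And the barriers themselves, in that order, starting from the level of the geometries?

A: For this saddle point, the barrier in electronic energy above the reactant at its lowest located minimum in the gas phase, always with the saddle point and the minima on both sides as optimised at B3LYP-D3(BJ)/def2-SVP, comes to 52.7 kcal/mol at B3LYP-D3(BJ)/def2-SVP, 50.6 kcal/mol at B3LYP-D3(BJ)/6-31G(d) and 60.8 kcal/mol at ωB97X-D/def2-SVP.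

B: What separates the ketone from the diene and carbon monoxide once the two sides have relaxed apart?

A: The calculation has a reaction energy of 30.2 kcal/mol in electronic energy between the separate, relaxed molecules of the two sides at B3LYP-D3(BJ)/def2-SVP in the gas phase. Next comes a reaction energy of 29.4 kcal/mol in electronic energy between the separate, relaxed molecules of the two sides at B3LYP-D3(BJ)/6-31G(d)//B3LYP-D3(BJ)/def2-SVP in the gas phase. The third figure is a reaction energy of 34.0 kcal/mol in electronic energy between the separate, relaxed molecules of the two sides at ωB97X-D/def2-SVP//B3LYP-D3(BJ)/def2-SVP in the gas phase. Outside that comparison, ωB97M-V/def2-TZVP, which benchmarks usually find more accurate, gives this step a barrier of 54.6 kcal/mol and a reaction energy of +24.7 kcal/mol on the same geometries.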